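Which bonds have to be made and broken in `[CH2:1]=[CH:7]COc1cc(cc(C(=O)NO)[c:4]1)C(=O)N1CCCC1>>[C@H:7]1([c:4]2c(C(=O)NO)cc(C(N3CCCC3)=O)cc2OC1)[CH2:1]`? C7-C4 forms. No bond breaks outright in the drawing, and C1-C7 turns into a single bond. As drawn, the step is an attack of an aryl radical on an allyl group that closes a five-membered ring.

What sits on and next to the reacting atoms? C4 is a carbon of the benzene ring with an open valence and no hydrogen. One of its ring neighbours carries the hydroxamic acid group, and the other carries the ether oxygen of the allyl group. The pyrrolidine amide group stands on a ring carbon that is not next to C4. C7 is the inner carbon of the allyl group, bonded to C1 and to the methylene on that oxygen. C4 and C7 are tied together through the oxygen and its methylene, so the new bond closes a ring.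

Where does the unpaired electron stand once that ring is drawn? C1 lies outside the new ring, as a methylene radical carbon.

How long is the drawn double bond? The computation gives a C1-C7 distance of 1.33 Å at the start of the path.

How long are the two bonds at the saddle point? The optimised structure has C7-C4 of length 2.26 Å in the transition structure, alongside C1-C7 at 1.35 Å at the saddle point.

And with the ring closed? The computed structure has C7-C4 measuring 1.52 Å in the path's last minimum, alongside C1-C7 at 1.49 Å in the path's last minimum.

How large is the barrier, and where does the step finish? For the energies, the zero is the path's first minimum, in gas-phase electronic energy. OrbMol v2 (a neural network potential) gave structures and energies. The ring closure faces a 2.5 kcal/mol barrier. The step comes with a -32.2 kcal/mol reaction energy between the two end minima. One starting conformer underlies the barrier. The potential approximates ωB97M-V/def2-TZVPD.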